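How far have the bonds of this pair come by the saddle point, and what does that pass cost? Start from the step as drawn: `N#CC[C:6](CC#N)=[O+:8][O-:3].Clc1ccccc1C[OH:4]>>N#CC[C:6](CC#N)([O:8][OH:3])[O:4]Cc1ccccc1Cl`. The step drawn here, read from left to right, is an addition of the O-H bond of a single water or alcohol molecule across a carbonyl oxide, computed in the gas phase. To name the molecules, partner A is `N#CC[C:6](CC#N)=[O+:8][O-:3]`, which bears O3, C6 and O8, and partner B is `[OH:4]Cc1ccccc1Cl`, which bears O4 and H4.

Now read the drawing. C6 bears two methylene arms, each ending in a cyano group, and it carries the oxygen chain O8 and O3. O4 stands on a benzylic carbon, and the ring has a chlorine on the neighbouring ring position. Two bonds form, C6-O4 and O3-H4, and one breaks, O4-H4. C6-O8 drops to a single bond, and the formal charges on O8 and O3 are gone in the product. Three questions are open. Does the path pause at an intermediate? How do the two bonds to H4 move? Which partner gives electrons?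

Go to the saddle point. The optimised structure has lengths of 2.05 Å for C6-O4 and 1.48 Å for O3-H4 and 1.07 Å for O4-H4 at the transition state. How far has each bond come? By bond order is meant the Wiberg bond order in the IAO basis, by charge the IAO charge, at B3LYP-D3(BJ)/def2-SVP. In those terms, C6-O4 has made 31% of its change in bond order at the transition state. For the hydrogen, O3-H4 has made 20% of its change in bond order, and O4-H4 has made 19% of its change in bond order. What of the pair on H4? Along the path O3-H4 and O4-H4 change together. As for the shape of the route, the path runs in one stage, and the transition state is early.

And the electrons? In the calculation, partner B has given up 0.09 e of charge at the transition state. The frontier orbitals point the same way: the gap from the HOMO of partner B to the LUMO of partner A at B3LYP-D3(BJ)/def2-SVP, 3.7 eV, is smaller than the gap from the HOMO of partner A to the LUMO of partner B at B3LYP-D3(BJ)/def2-SVP, 6.8 eV.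

How high is the pass? What follows is free energy (low modes after Grimme, 1 atm) at ωB97M-V/def2-TZVP on geometries from B3LYP-D3(BJ)/def2-SVP in the gas phase, with each barrier counted from the separated molecules, wherever nothing else is named. The calculation gives a barrier of 8.0 kcal/mol at ωB97M-V/def2-TZVP//B3LYP-D3(BJ)/def2-SVP in the gas phase, in free energy (low modes after Grimme, 1 atm), above the separated molecules. What does bending each partner into shape cost? The electronic distortion energy of partner A at B3LYP-D3(BJ)/def2-SVP in the gas phase, 17.5 kcal/mol, is larger than that of partner B, 8.5 kcal/mol. Once they are bent, the partners meet with an electronic interaction energy of -37.6 kcal/mol between the two distorted partners at the transition state at B3LYP-D3(BJ)/def2-SVP in the gas phase.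

Where does the step end? It ends with a -37.2 kcal/mol reaction energy at ωB97M-V/def2-TZVP//B3LYP-D3(BJ)/def2-SVP in the gas phase, in free energy (low modes after Grimme, 1 atm), between the separate, relaxed molecules of the two sides.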